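`CS[C:9]([O:6][CH2:3][C:1](C1CC1)=[CH2:4])=[S:8]`

A cyclopropyl ring sits on C1 and a methylthio group sits on C9 in the step `CS[C:9]([O:6][CH2:3][C:1](C1CC1)=[CH2:4])=[S:8]>>CS[C:9](=[O:6])[S:8][CH2:4][C:1](C1CC1)=[CH2:3]`. As drawn, from left to right, this step is a concerted [3,3] rearrangement of an O-allylic thiono compound to the S-allylic thiolo compound. In the reactant `[CH2:4]=[C:1]([CH2:3][O:6][C:9](=[S:8])SC)C1CC1`, C1 is the middle carbon of a three-carbon allyl unit: it carries the cyclopropyl ring, a single bond to the methylene carbon C3 and a double bond to the terminal methylene carbon C4. C3 bears O6, and O6 links it to C9, which holds a double bond to S8 besides the methylthio group. In the product `[CH2:3]=[C:1]([CH2:4][S:8][C:9](=[O:6])SC)C1CC1`, C4 bears S8: S8-C4 forms and O6-C3 breaks. C9-O6 rises to a double bond, which makes C9 a carbonyl carbon, and S8-C9 drops to a single bond. C3-C1 rises to a double bond, which makes C3 the new terminal methylene carbon, and C1-C4 drops to a single bond. At the saddle point, S8, C9, O6, C3, C1 and C4 form a ring of six atoms in a boat shape. Geometries from B3LYP-D3(BJ)/def2-SVP; on them electronic energies in the gas phase, barriers from the reactant at its lowest located minimum. -1.5 kcal/mol: by so much this step's barrier moves from B3LYP-D3(BJ)/def2-SVP, 25.9 kcal/mol, to B3LYP-D3(BJ)/def2-TZVP, 24.4 kcal/mol. The 201 steps of its class computed alike show -1.4 kcal/mol in the median for that change, eight of ten between -2.1 kcal/mol and -0.8 kcal/mol: this step lies inside that span. For a next step computed alike expect the barrier at B3LYP-D3(BJ)/def2-TZVP within 0.7 kcal/mol of its barrier at B3LYP-D3(BJ)/def2-SVP plus the class's median: the sum lay that near in eight of ten or more of the steps counted. With nothing added this step's barriers at B3LYP-D3(BJ)/def2-SVP and at B3LYP-D3(BJ)/def2-TZVP lie 1.5 kcal/mol apart; once the median is added the distance is 0.1 kcal/mol (the sum: 24.5 kcal/mol): within the allowance. This step is one of the 201 steps counted.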